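`CC(=O)/[CH:6]=[N+:1](/C)[O-:8].C[C:5]#[C:4]C(F)(F)F`

Student: If a paper quotes one barrier for this cycloaddition, how does that number look at other levels of theory?

Tutor: Begin with the ring of atoms in which the bonds change. At the saddle point the reacting atoms form a ring of five: C6, N1 and O8 from one partner, C5 and C4 from the other. At that saddle point the acetyl carbonyl group is s-trans to the reacting C6-N1 double bond. The whole step is `CC(=O)/[CH:6]=[N+:1](/C)[O-:8].C[C:5]#[C:4]C(F)(F)F>>CC(=O)[C@@H:6]1[N:1](C)[O:8][C:5](C)=[C:4]1C(F)(F)F`.

Read the partners as drawn. In `CC(=O)/[CH:6]=[N+:1](/C)[O-:8]`, C6 carries the acetyl group and is doubly bonded to N1; N1 carries a methyl group and a formal positive charge, and O8 carries the formal negative charge. In `C[C:5]#[C:4]C(F)(F)F`, C5 carries a methyl group and C4 carries the trifluoromethyl group, with a triple bond between them. Two bonds form: C6-C4 forms, and O8-C5 forms. Within the partners, C6-N1 drops to a single bond, and the triple bond between the alkyne carbons is drawn as a double bond in the product `CC(=O)[C@@H:6]1[N:1](C)[O:8][C:5](C)=[C:4]1C(F)(F)F`. The formal charges are gone there, and the trifluoromethyl group stands on the carbon next to C6.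

The saddle point and the minima on both sides of it were optimised at B3LYP-D3(BJ)/def2-SVP, in the gas phase. Every other level is a single point on those geometries. That leaves the questions open. What does a change of basis set with the same functional name do to the barrier? What does a change to the other functional name do? And what happens when both parts of the name differ?

An energy needs its convention before it means anything: barriers are counted from the complex of the two partners; unless something else is named they are given in electronic energy, in the gas phase, at B3LYP-D3(BJ)/def2-SVP.

Now the shifts, one level after another. With the other basis set, going from B3LYP-D3(BJ)/def2-SVP to B3LYP-D3(BJ)/6-31G(d)//B3LYP-D3(BJ)/def2-SVP, in electronic energy in the gas phase, moves the barrier, counted from the complex of the two partners, by 0.3 kcal/mol, which counts as about the same. Next, with the basis set kept, going from B3LYP-D3(BJ)/def2-SVP to PBE0-D3(BJ)/def2-SVP//B3LYP-D3(BJ)/def2-SVP, in electronic energy in the gas phase, lowers the barrier, counted from the complex of the two partners, by 2.0 kcal/mol. Then, for the remaining level, going from B3LYP-D3(BJ)/def2-SVP to PBE0-D3(BJ)/def2-TZVP//B3LYP-D3(BJ)/def2-SVP, in electronic energy in the gas phase, moves the barrier, counted from the complex of the two partners, by 0.3 kcal/mol, which counts as about the same.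

With the shifts told, the barriers themselves can be set side by side in the same order: on the geometries optimised at B3LYP-D3(BJ)/def2-SVP, the saddle point's and those of the minima on both sides, the barrier in electronic energy above the complex of the two partners in the gas phase comes to 15.2 kcal/mol at B3LYP-D3(BJ)/def2-SVP, 14.9 kcal/mol at B3LYP-D3(BJ)/6-31G(d), 13.2 kcal/mol at PBE0-D3(BJ)/def2-SVP and 14.9 kcal/mol at PBE0-D3(BJ)/def2-TZVP.

You asked about the barrier only, but the other end of the path has its own set of values. At the geometry's own level the step shows a reaction energy in electronic energy between the minima at the two ends of the path at B3LYP-D3(BJ)/def2-SVP in the gas phase that comes to -42.9 kcal/mol. The second level yields a reaction energy in electronic energy between the minima at the two ends of the path at B3LYP-D3(BJ)/6-31G(d)//B3LYP-D3(BJ)/def2-SVP in the gas phase that comes to -43.9 kcal/mol. The third level has a reaction energy in electronic energy between the minima at the two ends of the path at PBE0-D3(BJ)/def2-SVP//B3LYP-D3(BJ)/def2-SVP in the gas phase that comes to -50.9 kcal/mol. For the fourth level the result is a reaction energy in electronic energy between the minima at the two ends of the path at PBE0-D3(BJ)/def2-TZVP//B3LYP-D3(BJ)/def2-SVP in the gas phase that comes to -47.4 kcal/mol.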